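`N#Cc1cc(S(=O)(=O)Nc2scc[n:5]2)cc[c:3]1O[c:8]1ccc(Cl)[cH:10][c:4]1-[c:1]1[c:7](C(F)(F)F)n[nH:2][cH:9]1` is case A. Begin at its nitrile group on a benzene ring; the same ring holds a sulfonamide leading out to a thiazole ring with N5, and at C3 an oxygen bridge runs to C8 of a second benzene ring, chlorinated further round. Beside C8 lies C4, and the bond C4-C1 ties that ring to a pyrazole ring. Both geometries and energies were obtained with OrbMol v2, which is a neural network potential. Around C4-C1 of case A, C8 bears an ether oxygen, C10 bears a hydrogen, C7 bears a trifluoromethyl group and C9 bears a hydrogen.

`On1c2ccccc2[c:14](O)[c:19](-[c:17]2[cH:15]ccc[c:16]2[C:18](F)(F)[F:12])[c:13]1=[O:11]` is case B. Its walk opens at the hydroxy group on the ring nitrogen of a quinolinone, crosses the fused benzene ring to C14, and steps on to C19, which sits between C14 and C13. From there the bond C17-C19 reaches a benzene ring. Around C17-C19 of case B, C16 bears a trifluoromethyl group, C15 bears a hydrogen, C14 bears a hydroxy group and C13 bears a carbonyl oxygen.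

`CC#C[C@@H](Cc1nnn[nH]1)c1ccc(OCc2ccc3s[cH:26][c:23](-[c:21]4[c:22](C(F)(F)[F:24])ccc[cH:27]4)[c:20]3c2)cc1` is case C. From the methyl end of its alkyne the chain reaches a carbon that carries a tetrazolylmethyl arm and a benzene ring; across that ring an oxymethylene link leads to a benzothiophene, whose C23 lies between C26 and C20. The bond C21-C23 then joins a last benzene ring. Around C21-C23 of case C, C27 bears a hydrogen, C22 bears a trifluoromethyl group, C26 bears a hydrogen and C20 belongs to a fused ring.

Each shows a rotation about the bond between two aromatic rings, through the plane. Going through the plane brings C8 of case A past C9 and C10 past C7. At the start the angle between the two ring planes of case A is about 50°, at the saddle point 11°, at the end about 80°. Where C8 of case A passes C9, C3···H9 closes to 2.34 Å at the saddle point. H2 sits on the pyrazole nitrogen, and N5 lies in the thiazole ring at the far end of the molecule. The contact H2···N5 of case A reads 3.4 Å at the saddle point, against 4.0 Å at the start and 2.1 Å at the end. The potential was fitted to ωB97M-V in def2-TZVPD.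

In the flat form of case B C16 lines up with C13, and C15 with C14. The angle between the two ring planes of case B goes from about 70° at the start to 14° at the saddle and to about 65° at the end. C16-C18 of case B turns as well on the way. F12 hangs from C18 and O11 from C13. At the transition state, where C16 of case B meets C13, F12···O11 is down to 2.47 Å.

At the saddle point C22 of case C faces C26 and C27 faces C20. The twist of one ring against the other of case C moves from about 85° through 6° at the saddle point to about 60°. F24 belongs to the group on C22, and H26 sits on C26. Where C22 of case C passes C26, F24···H26 closes to 2.05 Å at the saddle. Each molecule has a single located transition state here, and more may exist.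

How do the barriers of these rotations rank? The scale is gas-phase electronic energy, from the starting minimum. The computation returns a climb of 7.9 kcal/mol to the saddle point for case A. Each barrier comes from one starting conformer only. Beside that climb stand a 16.2 kcal/mol barrier for case C and a 26.9 kcal/mol barrier for case B. The end of case A lies 1.7 kcal/mol above the start. The end minus the start of case B is 0.0 kcal/mol, too little to call one the lower. End minus start of case C is 0.7 kcal/mol, too little to call one the lower. The barriers rise in the order case A, case C, case B. Every axis carries a trifluoromethyl group at one flank, while the ring across from it changes from case to case. These are different molecules, so a gap in barrier need not come from the axis alone.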